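`COC(=O)[C@@:4]12[C@](C)(S(C)(=O)=O)C[C@@H:7]([CH:1]=[N:5]1)[N:2]=[N:6]2`

Start with what the drawing settles. An ester group sits on C4, which is also bonded to N5, to N6 and to a quaternary carbon bearing a methyl group and a methylsulfonyl group. C7 carries one hydrogen and is bonded to C1, to N2 and to a methylene group, and that methylene links back to the quaternary carbon. The step as drawn is `COC(=O)[C@@:4]12[C@](C)(S(C)(=O)=O)C[C@@H:7]([CH:1]=[N:5]1)[N:2]=[N:6]2>>COC(=O)[C:4]1=[N:5][CH:1]=[CH:7]C[C@@]1(C)S(C)(=O)=O.[N:2]#[N:6]`. C4-N6 and N2-C7 break, so N2 and N6 leave as dinitrogen. C4-N5 rises to a double bond, C7-C1 rises to a double bond, N2-N6 rises to a triple bond, and C1-N5 drops to a single bond. What remains is a six-membered ring. The step drawn here, read from left to right, is a retro-Diels-Alder loss of dinitrogen from the bicyclic adduct of an azine and an alkene.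

What has to be known about such a step? Two things: how high the climb is, and where the path ends. The forecaster reasoned that free dinitrogen would be exceptionally stable. It reasoned that conjugation with the ester group on C4 would add to the gain. It concluded that the step should run strongly downhill. The forecaster thought that extrusions from bridged azo bicycles would be among the easiest fragmentations, because the leaving group would already be partly formed. It expected a barrier near the low end for such extrusions.

How high, then, is the climb, and from which zero is it counted? Energies are given in electronic energy at ωB97M-V/def2-TZVP//B3LYP-D3(BJ)/def2-SVP in the gas phase, unless something else is named, and a barrier is counted from the reactant at its lowest located minimum. For this saddle point the calculation arrives at a barrier of 11.2 kcal/mol in electronic energy above the reactant at its lowest located minimum at ωB97M-V/def2-TZVP//B3LYP-D3(BJ)/def2-SVP in the gas phase. The blind forecast of 18.0 kcal/mol for the barrier in electronic energy above the reactant at its lowest located minimum at ωB97M-V/def2-TZVP//B3LYP-D3(BJ)/def2-SVP in the gas phase was 6.8 kcal/mol too high.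

Is that the only honest way to count? The path also has a minimum of its own at the reactant end, and from that starting point the calculation has a barrier of 8.6 kcal/mol in electronic energy above the minimum at the reactant end of the path at ωB97M-V/def2-TZVP//B3LYP-D3(BJ)/def2-SVP in the gas phase.

What happens when the structures stay and only the method changes? Keeping the structures of the saddle point and of the minima on both sides as B3LYP-D3(BJ)/def2-SVP gave them, the barrier in electronic energy above the reactant at its lowest located minimum in the gas phase is 8.6 kcal/mol at B3LYP-D3(BJ)/def2-SVP, 7.4 kcal/mol at B3LYP-D3(BJ)/6-31G(d), 13.5 kcal/mol at ωB97X-D/def2-SVP and 11.2 kcal/mol at ωB97M-V/def2-TZVP. How large is each change taken singly? In electronic energy in the gas phase, the change from B3LYP-D3(BJ)/def2-SVP to B3LYP-D3(BJ)/6-31G(d)//B3LYP-D3(BJ)/def2-SVP lowers the barrier, counted from the reactant at its lowest located minimum, by 1.2 kcal/mol. On the other side, in electronic energy in the gas phase, the change from B3LYP-D3(BJ)/def2-SVP to ωB97X-D/def2-SVP//B3LYP-D3(BJ)/def2-SVP raises the barrier, counted from the reactant at its lowest located minimum, by 4.9 kcal/mol.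

The medium remains to be tested. Toluene comes first, where going from the gas phase to a conductor-like polarizable continuum model of toluene at B3LYP-D3(BJ)/def2-SVP, in electronic energy, moves the barrier, counted from the reactant at its lowest located minimum, by 0.9 kcal/mol, which counts as about the same. With the second toluene model, going from the gas phase to the SMD (solvation model based on density) continuum model of toluene at B3LYP-D3(BJ)/def2-SVP, in electronic energy, raises the barrier, counted from the reactant at its lowest located minimum, by 1.1 kcal/mol. For acetonitrile, going from the gas phase to a conductor-like polarizable continuum model of acetonitrile at B3LYP-D3(BJ)/def2-SVP, in electronic energy, raises the barrier, counted from the reactant at its lowest located minimum, by 1.5 kcal/mol. The second acetonitrile model completes the set: going from the gas phase to the SMD (solvation model based on density) continuum model of acetonitrile at B3LYP-D3(BJ)/def2-SVP, in electronic energy, raises the barrier, counted from the reactant at its lowest located minimum, by 2.1 kcal/mol.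

Where does the step lead? The path's two ends show a reaction energy in electronic energy between the minima at the two ends of the path at B3LYP-D3(BJ)/def2-SVP in the gas phase that comes to -41.4 kcal/mol. The same ends show a reaction energy in electronic energy between the minima at the two ends of the path at ωB97M-V/def2-TZVP//B3LYP-D3(BJ)/def2-SVP in the gas phase that comes to -42.4 kcal/mol. The separate molecules show a reaction energy in electronic energy between the separate, relaxed molecules of the two sides at ωB97M-V/def2-TZVP//B3LYP-D3(BJ)/def2-SVP in the gas phase that comes to -35.7 kcal/mol. The blind forecast of -50.0 kcal/mol for the reaction energy in electronic energy between the separate, relaxed molecules of the two sides at ωB97M-V/def2-TZVP//B3LYP-D3(BJ)/def2-SVP in the gas phase was 14.3 kcal/mol too low.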